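Two bonds carry this reaction, `C1CC1C1CC[C:9](=[O+:6][O-:1])[CH2:2]C1>>C1CC1[C@@H]1CC[C:9]([O:6][OH:1])=[CH:2]C1`: H2-C2 has to break and H2-O1 has to form. Read the left side as you read any drawing. C9 sits in a six-membered carbon ring, with a cyclopropyl group on the ring carbon opposite it. C9 is doubly bonded to O6, which carries a formal plus charge, and O6 is bonded to O1, which carries a formal minus charge. H2 starts on C2, the ring carbon next to C9, and ends on O1. The rest of the bookkeeping is plain too: C2-C9 rises to a double bond and C9-O6 drops to a single bond.

The step drawn here, read from left to right, is a 1,4-shift of a hydrogen from the syn alkyl group of a carbonyl oxide to its end oxygen.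

All of that can be drawn with a pencil, but the cost of the step cannot. How high is the barrier to moving H2? How much energy does the whole step give back? And how far does each number differ from one level of theory to the next?

The saddle point and the minima on both sides were optimised at B3LYP-D3(BJ)/def2-SVP in gas phase, and every other level used for this step is a single point on those geometries. Energies are given in electronic energy at B3LYP-D3(BJ)/def2-SVP in the gas phase and a barrier is counted from the reactant at its lowest located minimum, unless something else is named. For moving H2, the calculation gives a 15.2 kcal/mol barrier in electronic energy above the reactant at its lowest located minimum at B3LYP-D3(BJ)/def2-SVP in the gas phase. The step as a whole comes out with a reaction energy of -18.2 kcal/mol in electronic energy between the reactant and the product, each at its lowest located minimum at B3LYP-D3(BJ)/def2-SVP in the gas phase.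

Now take the other levels one at a time, starting with the one that keeps the basis set and changes the functional, PBE0-D3(BJ)/def2-SVP. Its single point gives a 13.4 kcal/mol barrier in electronic energy above the reactant at its lowest located minimum at PBE0-D3(BJ)/def2-SVP//B3LYP-D3(BJ)/def2-SVP in the gas phase. For the whole step it has a reaction energy of -18.7 kcal/mol in electronic energy between the reactant and the product, each at its lowest located minimum at PBE0-D3(BJ)/def2-SVP//B3LYP-D3(BJ)/def2-SVP in the gas phase. Set against B3LYP-D3(BJ)/def2-SVP, PBE0-D3(BJ)/def2-SVP//B3LYP-D3(BJ)/def2-SVP lowers the barrier, counted from the reactant at its lowest located minimum, by 1.8 kcal/mol; both barriers are in electronic energy in the gas phase.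

The next level, ωB97M-V/def2-TZVP, brings another functional and another basis set. On the same structures it gives a 14.9 kcal/mol barrier in electronic energy above the reactant at its lowest located minimum at ωB97M-V/def2-TZVP//B3LYP-D3(BJ)/def2-SVP in the gas phase. The whole step here carries a reaction energy of -20.5 kcal/mol in electronic energy between the reactant and the product, each at its lowest located minimum at ωB97M-V/def2-TZVP//B3LYP-D3(BJ)/def2-SVP in the gas phase. Set against B3LYP-D3(BJ)/def2-SVP, ωB97M-V/def2-TZVP//B3LYP-D3(BJ)/def2-SVP moves the barrier, counted from the reactant at its lowest located minimum, by 0.3 kcal/mol: the two values count as about the same; both barriers are in electronic energy in the gas phase.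

That leaves the final single point, and it yields a 17.6 kcal/mol barrier in electronic energy above the reactant at its lowest located minimum at ωB97X-D/6-311+G(d,p)//B3LYP-D3(BJ)/def2-SVP in the gas phase. For the whole step it comes to a reaction energy of -17.6 kcal/mol in electronic energy between the reactant and the product, each at its lowest located minimum at ωB97X-D/6-311+G(d,p)//B3LYP-D3(BJ)/def2-SVP in the gas phase. Set against B3LYP-D3(BJ)/def2-SVP, ωB97X-D/6-311+G(d,p)//B3LYP-D3(BJ)/def2-SVP raises the barrier, counted from the reactant at its lowest located minimum, by 2.4 kcal/mol; both barriers are in electronic energy in the gas phase.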